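`CC[B:2](CC)[CH2:3]/[CH:4]=[CH:8]/C>>CC[B:2](CC)[C@@H:8](C)[CH:4]=[CH2:3]` is the methyl member; `CC[B:2](CC)[CH2:3]/[CH:4]=[CH:8]/OC(F)(F)F>>CC[B:2](CC)[C@@H:8](OC(F)(F)F)[CH:4]=[CH2:3]` is the trifluoromethoxy member. One class holds both reactions shown: taken from left to right as drawn, either one is a 1,3-borotropic shift of an allylboron compound.

The two structures differ at one position: the group on C8 is a methyl group in the methyl member and a trifluoromethoxy group, bound to C8 through its oxygen, in the trifluoromethoxy member. On the left-hand side of each reaction stands an allylboron compound: B2, carrying two ethyl groups, is bonded to the methylene carbon C3, and C3 is bonded to C4, which is joined by a double bond to C8. On the right-hand side stands its isomer, in which B2 is bonded to C8 and a terminal vinyl unit, C4 double-bonded to C3, stands on C8. In both reactions the new bond is B2-C8, and B2-C3 breaks. C4-C8 drops to a single bond, and C3-C4 rises to a double bond. The changed group is attached to C8 on both sides: on an atom whose bonds change. On the left-hand side C8 holds that group and a hydrogen and has no bond to boron; on the right-hand side the same carbon holds the group, a hydrogen, B2 and C4, and it is drawn as a stereocentre.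

A reaction energy is, for both members, the difference between the reactant and the product, each at its lowest located minimum, left-hand side subtracted from right-hand side; reaction energies are ranked with their signs, the more negative being the lower, and not ranked at 1.0 kcal/mol or less apart; the same structures, those optimised at B3LYP-D3(BJ)/def2-SVP, are used at both levels; the four reaction energies are electronic energies, computed for the gas phase. Taken at B3LYP-D3(BJ)/def2-SVP, the reaction energy is 3.7 kcal/mol in the methyl member's case and 0.5 kcal/mol in the trifluoromethoxy member's; the two differ by 3.2 kcal/mol, with the trifluoromethoxy member the lower. For the reaction energy at ωB97M-V/def2-TZVP the calculation returns 3.4 kcal/mol for the methyl member and 0.1 kcal/mol for the trifluoromethoxy member: the trifluoromethoxy member is lower in reaction energy by 3.3 kcal/mol. The difference, the trifluoromethoxy member's reaction energy less the methyl member's, is itself a reaction energy: that of a formal exchange, the trifluoromethoxy member's reaction run forwards and the methyl member's run backwards. On going from B3LYP-D3(BJ)/def2-SVP to ωB97M-V/def2-TZVP the reaction energy of the methyl member shifts by -0.3 kcal/mol, the one of the trifluoromethoxy member by -0.4 kcal/mol; the difference was -3.2 kcal/mol and becomes -3.3 kcal/mol: a change of 0.1 kcal/mol. Within the class (130 counted pairs from 95 reactions), a pair's difference changes by a median of 1.4 kcal/mol, against 0.8 kcal/mol for a reaction energy alone, both as sizes; in eight pairs out of ten the change is 2.2 kcal/mol or less; for the 105 pairs that can be ranked at B3LYP-D3(BJ)/def2-SVP, the ranking at ωB97M-V/def2-TZVP is the same in 97, reversed in none and too close to call in 8; this pair is one of the pairs counted for the class. For a pair of the class that was not counted, estimate the difference at ωB97M-V/def2-TZVP by the one at B3LYP-D3(BJ)/def2-SVP; eight times out of ten the two lie within 2.2 kcal/mol; of the 105 ranked pairs the ranking survives in 97; for a single reaction energy the median shift, 0.8 kcal/mol, is not above the 1.4 kcal/mol by which a difference changes; agreement between the two settings is counted; the accuracy of either level is a separate matter. This pair: a change of 0.1 kcal/mol in the difference, within the 2.2 kcal/mol that covers eight pairs in ten; and the trifluoromethoxy member keeps the lower reaction energy from B3LYP-D3(BJ)/def2-SVP to ωB97M-V/def2-TZVP.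

How often such an estimate holds was counted on some computed cases of the class; for further cases it may hold less often.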